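Let us put one drawing on the board and take our time with it: `[Cl:9][C:8][Cl:5].C[SiH3:7]>>C[SiH2:7][C@@H:8]([Cl:9])[Cl:5]`. The forecaster's opening thought would be of a carbene carbon, C8, coming up to the Si7-H7 bond. The step drawn here, read from left to right, is an insertion of a singlet carbene into the Si-H bond of a hydrosilane. Partner A is `[Cl:9][C:8][Cl:5]`, which bears Cl5, C8 and Cl9, and partner B is `C[SiH3:7]`, which bears H7 and Si7.

Let us read the drawing slowly before anything else. On the left, C8 carries its two chlorines and nothing more. Si7 carries a methyl group and three hydrogens. On the right, C8 carries Cl5, Cl9, Si7 and the former H7, and Si7 keeps its methyl group and its other two hydrogens. Two bonds form, C8-Si7 and C8-H7, and one breaks, Si7-H7.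

Now we follow the forecaster, who had only this to go on. The forecaster reasoned that the chlorine lone pairs should donate into the empty p orbital on C8. The forecaster judged that partner A should therefore be a stabilised, electrophilic carbene. The forecaster argued that the Si7-H7 bond should be weak and polarised, with a hydridic hydrogen. The forecaster concluded that the carbene should be well matched to this bond. The empty p orbital on C8 would accept electron density from the Si7-H7 bond, while the carbene lone pair would begin to form C8-Si7. The forecaster reasoned that the step should be strongly exothermic, since a full C8-Si7 bond and a C8-H7 bond would replace the divalent carbene and the Si7-H7 bond. The forecaster inferred that the transition state should be early. The forecaster expected C8-Si7 at that point to be considerably longer than in the product, and it expected Si7-H7 to be only slightly stretched. The forecaster reasoned that the barrier should come from a balance between the stabilisation of the carbene and the favourable orbital match.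

Let us leave all that on the left of the board and walk over to the calculation, taking geometry before energy. The path has a single stage. The optimised saddle point has a single imaginary frequency of 278i cm-1. What moves there? C8-H7 makes up 77% of the stretching of the three forming and breaking bonds in the imaginary mode, C8-Si7 makes up 21% of the stretching of the three forming and breaking bonds in the imaginary mode, and Si7-H7 makes up 2% of the stretching of the three forming and breaking bonds in the imaginary mode.

We take the distances one bond at a time. The path closes with a C8-Si7 distance of 1.91 Å at the product end of the path. The saddle point has a C8-Si7 distance of 2.30 Å at the transition state. The forecast of 2.50 Å for C8-Si7 came out 0.20 Å too long. Turning to the bond that breaks, the path opens with an Si7-H7 distance of 1.50 Å at the reactant end of the path. At the saddle point we read an Si7-H7 distance of 1.54 Å at the transition state. The forecast of 1.62 Å for Si7-H7 came out 0.08 Å too long, which counts as a hit. The remaining bond shows a C8-H7 distance of 1.89 Å, and the path closes with a C8-H7 distance of 1.10 Å at the product end of the path.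

Energies are next on the board, and we fix the convention here: the level is B3LYP-D3(BJ)/def2-TZVP//B3LYP-D3(BJ)/def2-SVP in the gas phase and the energies are given in electronic energy, unless something else is named; a barrier is counted from the separated molecules. Over the whole step the calculation gives a -78.2 kcal/mol reaction energy in electronic energy between the separate, relaxed molecules of the two sides at B3LYP-D3(BJ)/def2-TZVP//B3LYP-D3(BJ)/def2-SVP in the gas phase. For the climb, we write down a 4.3 kcal/mol barrier in electronic energy above the complex of the two partners at B3LYP-D3(BJ)/def2-TZVP//B3LYP-D3(BJ)/def2-SVP in the gas phase. Beside it we write a 1.6 kcal/mol barrier in electronic energy above the separated molecules at B3LYP-D3(BJ)/def2-TZVP//B3LYP-D3(BJ)/def2-SVP in the gas phase. The blind forecast of 6.0 kcal/mol for the barrier in electronic energy above the separated molecules at B3LYP-D3(BJ)/def2-TZVP//B3LYP-D3(BJ)/def2-SVP in the gas phase came out 4.4 kcal/mol too high.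

What does it take to bring the partners into that geometry? The electronic distortion energy of partner B at B3LYP-D3(BJ)/def2-SVP in the gas phase, 4.8 kcal/mol, is larger than that of partner A, 0.1 kcal/mol. Once they are in that shape, the calculation has an electronic interaction energy of -4.5 kcal/mol between the two distorted partners at the transition state at B3LYP-D3(BJ)/def2-SVP in the gas phase. The frontier orbitals go up next. The gap from the HOMO of partner B to the LUMO of partner A at B3LYP-D3(BJ)/def2-SVP, 5.5 eV, is smaller than the gap from the HOMO of partner A to the LUMO of partner B at B3LYP-D3(BJ)/def2-SVP, 8.1 eV.

We need one more convention before we talk about electrons and bonds: by bond order is meant the Wiberg bond order in the IAO basis, by charge the IAO charge, at B3LYP-D3(BJ)/def2-SVP. Partner A has taken up 0.11 e of charge at the transition state, and partner B has given up 0.11 e of charge at the transition state. The saddle point carries C8-Si7 with a bond order of 0.35 at the transition state, C8-H7 with a bond order of 0.25 and Si7-H7 with a bond order of 0.68. On the two bonds to chlorine we find Cl9-C8 with a bond order of 1.21 and C8-Cl5 with a bond order of 1.20.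

That leaves the look of the transition state, and we ask how far each bond has come. C8-Si7 has made 39% of its change in bond order, C8-H7 has made 26% of its change in bond order, and Si7-H7 has made 28% of its change in bond order. At the transition state, Si7-H7 and C8-H7 are about equally far along. On average the three forming and breaking bonds stand at 31% of their change in bond order at the transition state. The blind forecast that the transition state would be early holds: the transition state is early.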